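`C[C:2](=[O:5])[CH:10]=[C:9]=[O:6].FC(F)(F)[C:4]#[CH:7]`

A methyl group sits on C2 and a trifluoromethyl group on C4 in the reaction as drawn: `C[C:2](=[O:5])[CH:10]=[C:9]=[O:6].FC(F)(F)[C:4]#[CH:7]>>C[c:2]1[o:5][cH:7][c:4](C(F)(F)F)[c:9](=[O:6])[cH:10]1`.

As drawn, from left to right, this step is a [4+2] cycloaddition of an alpha-oxoketene with an alkyne to a 4H-pyran-4-one.

What does the alpha-oxoketene hold? In `C[C:2](=[O:5])[CH:10]=[C:9]=[O:6]` a chain runs from the methyl carbon through C2 and C10 to C9. C2 is a ketone carbon, doubly bonded to O5. C10 bears one hydrogen and stands doubly bonded to C9. C9 is doubly bonded to O6 as well: a carbon with two double bonds, the ketene end of the chain.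

What does the alkyne hold? In `[CH:7]#[C:4]C(F)(F)F` C4 and C7 share a triple bond. C7 bears one hydrogen, and C4 bears the trifluoromethyl group with its three fluorine atoms.

Which atoms react, and which meets which? Four atoms of the alpha-oxoketene take part, O5, C2, C10 and C9, and two of the alkyne, C7 and C4. O5 and C9 are the ends of the stretch of four. The ketone oxygen O5 meets C7, the alkyne carbon with the hydrogen. The ketene carbon C9 meets C4, the alkyne carbon with the trifluoromethyl group.

Which bonds change? O5-C7 forms and C9-C4 forms: two bonds form, and none breaks. O5-C2 drops to a single bond, and C10-C9 drops to a single bond. C2-C10 rises to a double bond. C7-C4 drops to a double bond.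

What is new in the product? A ring of six members, five carbons and one oxygen, stands in `C[c:2]1[cH:10][c:9](=[O:6])[c:4](C(F)(F)F)[cH:7][o:5]1`. O5 now bears C2 and C7, and C9 bears O6, C4 and C10.

Both barriers count from the separated molecules, at B3LYP-D3(BJ)/def2-SVP in the gas phase, with geometries and harmonic frequencies of that level; in this class two molecules meet at the saddle point.

Vibrations keep half a quantum each even at absolute zero: the zero-point energy; its change on the way to the saddle point goes into the barrier.

13.8 kcal/mol in electronic energy, 14.7 kcal/mol with zero-point energy: a correction of +0.9 kcal/mol.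

Over 239 counted reactions of the class: a median of +1.0 kcal/mol, +0.7 kcal/mol to +1.3 kcal/mol for four in five.

Adding 1.0 kcal/mol to the electronic barrier of each of these reactions gave the one with zero-point energy to within 0.3 kcal/mol in at least four cases in five: the margin to keep.

13.8 kcal/mol plus 1.0 kcal/mol makes 14.8 kcal/mol; computed: 14.7 kcal/mol; the gap, 0.1 kcal/mol, lies inside the margin. With the geometries unchanged, a better level, ωB97M-V/def2-TZVP, gives this step an electronic barrier of 21.4 kcal/mol.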